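I start from the drawing. `[CH2:7]=[N+:6]=[N-:9].C/[CH:1]=[N:3]/c1ccc(F)cc1>>C[C@@H:1]1[CH2:7][N:6]=[N:9][N:3]1c1ccc(F)cc1` I read the left side group by group. C1 carries a methyl group and one hydrogen. C1 is double-bonded to N3. N3 carries a benzene ring, and that ring has a fluorine at the position opposite N3. Now the other partner. C7 is a methylene end with two hydrogens. C7 is double-bonded to N6. N6 carries the formal positive charge. N6 is double-bonded to N9. N9 is the terminal nitrogen and carries the formal negative charge. C7 and N9 bear no other group.

The step drawn here, read from left to right, is a 1,3-dipolar cycloaddition of a diazo compound to an imine.

Now I list the bond work. C7-C1 forms. N9-N3 forms. C1-N3 drops to a single bond. C7-N6 drops to a single bond. On the right side N6 and N9 are joined by a double bond. The product holds a five-membered ring. The methyl group and the aryl ring are its two substituents.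

Three things stay open for me: the place of the transition state, the height of the climb, and the way the two new bonds share the change. I settle my terms now. The level is B3LYP-D3(BJ)/def2-SVP in the gas phase and the energies are given in electronic energy, unless something else is named; a barrier is counted from the complex of the two partners. By bond order is meant the Wiberg bond order in the IAO basis, by charge the IAO charge.

I go along the path from the reactant end. Where does the transition state lie? The transition state comes at 27% of the stretch of the path in which the bonds change. I take C7-C1 and N9-N3 at that point: 27% into the stretch of the path in which the bonds change, the electronic energy at B3LYP-D3(BJ)/def2-SVP in the gas phase stands at 20.0 kcal/mol above the complex of the two partners; C7-C1 is 2.02 Å long (bond order 0.48), N9-N3 is 2.38 Å long (0.23). The climb to it comes out as a 20.0 kcal/mol barrier in electronic energy above the complex of the two partners at B3LYP-D3(BJ)/def2-SVP in the gas phase. The second figure for it is a 21.5 kcal/mol barrier in electronic energy above the complex of the two partners at ωB97M-V/def2-TZVP//B3LYP-D3(BJ)/def2-SVP in the gas phase.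

How far have the bond changes come at the transition state? Judged by how far the bond changes have come at the transition state, 34% on average (under 40% early, over 60% late), the transition state is early; the per cent of the stretch says where it lies on the way, which is another measure. Which of the two new bonds has come further? C7-C1 is further along than N9-N3 at the transition state. And over the whole stretch, do C7-C1 and N9-N3 change together or one after the other? Along the path C7-C1 changes before N9-N3. I pin that down bond by bond. C7-C1 is half changed at 27% of the stretch of the path in which the bonds change. N9-N3 is half changed at 54% of that stretch.

I read C7-C1 and N9-N3 again: 100% into the stretch of the path in which the bonds change, the electronic energy at B3LYP-D3(BJ)/def2-SVP in the gas phase stands at 8.3 kcal/mol below the complex of the two partners; C7-C1 is 1.53 Å long (bond order 0.99), N9-N3 is 1.43 Å long (1.03). The point at 100% of that stretch is not the path's end: its energy stands 11.8 kcal/mol above the minimum at the product end of the path. The calculation gives a reaction energy of -20.1 kcal/mol in electronic energy between the minima at the two ends of the path at B3LYP-D3(BJ)/def2-SVP in the gas phase.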